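`N[CH:1]1[O:8][CH2:6][CH2:4]1`

Look at the ring in which everything happens: C1, O8, C6 and C4, four atoms joined in a closed loop. Here is the amino member written out with its labels: `N[CH:1]1[O:8][CH2:6][CH2:4]1>>N[CH:1]=[CH2:4].[O:8]=[CH2:6]`. Two ring bonds break, C6-C4 and C1-O8. What remains of the ring are two pairs of atoms, C1 with C4 and C6 with O8, each drawn with a double bond in the products. You get an alkene carrying the group, and `C=O`.

Now make one change. Replace the amino group on C1 by a hydroxy group, which turns `N[CH:1]1[CH2:4][CH2:6][O:8]1` into `O[CH:1]1[CH2:4][CH2:6][O:8]1`. Where does the group sit? On C1 itself, an atom whose bond to O8 breaks. What does the swap do to the barrier, and what does it do to the two breaking bonds at the saddle point?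

A word on conventions before any energy: what follows is electronic energy at ωB97M-V/def2-TZVP on geometries from B3LYP-D3(BJ)/def2-SVP in the gas phase wherever nothing else is named, with each barrier counted from the minimum at the reactant end of the path. On the barrier, the calculation finds that going from the amino member to the hydroxy member raises the barrier in electronic energy above the minimum at the reactant end of the path at ωB97M-V/def2-TZVP//B3LYP-D3(BJ)/def2-SVP in the gas phase by 12.6 kcal/mol, from 45.2 kcal/mol to 57.8 kcal/mol.

Does the end of the step differ too? In the calculation, the reaction energy in electronic energy between the minima at the two ends of the path at ωB97M-V/def2-TZVP//B3LYP-D3(BJ)/def2-SVP in the gas phase for the amino member, 12.0 kcal/mol, and that for the hydroxy member, 12.0 kcal/mol, are about the same.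

Turn to the transition states. The group stands on C1. The bond to ask about now is C1-O8. The optimised structures show that C1-O8 at the transition state of the hydroxy member, 2.19 Å, is shorter than that bond at the transition state of the amino member, 2.33 Å. What about the bond across the ring, C6-C4? There C6-C4 at the transition state of the hydroxy member, 1.81 Å, is longer than that bond at the transition state of the amino member, 1.64 Å.

Lengths are one measure; you can also ask how much of its change each bond has made, and for that, by bond order is meant the Wiberg bond order in the IAO basis, at B3LYP-D3(BJ)/def2-SVP. Which bond has come further in each member? By this measure, at the transition state of the amino member, C1-O8 is further along than C6-C4, and at the transition state of the hydroxy member, C1-O8 is further along than C6-C4. How evenly do the two bonds change? Computed for both, the synchronicity at the transition state of the hydroxy member, 0.70, is larger than that at the transition state of the amino member, 0.43. Averaged over the pair of bonds, the mean share of their change in bond order that the two breaking bonds have made at the transition state of the hydroxy member, 57%, is larger than that at the transition state of the amino member, 48%. As for the place on the path, the transition state is central in both members.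

And the C1-O8 distance beside the barrier?

In this pair the lower barrier in electronic energy above the minimum at the reactant end of the path at ωB97M-V/def2-TZVP//B3LYP-D3(BJ)/def2-SVP in the gas phase goes with the longer C1-O8 distance at the transition state.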